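Two molecules are drawn here, and the groups on their reacting atoms can be read off directly. In `COC(=O)C[N:9](C)C`, N9 carries two methyl groups and a methylene, and that methylene bears a methyl ester group. In `C#C[CH2:8][Br:5]`, C8 is a methylene bound to Br5 and to a terminal alkyne. The step as drawn is `COC(=O)C[N:9](C)C.C#C[CH2:8][Br:5]>>C#C[CH2:8][N+:9](C)(C)CC(=O)OC.[Br-:5]`. N9-C8 forms and C8-Br5 breaks, so the right-hand side holds a cation with four carbon substituents on N9 beside a bromide anion.

As drawn, from left to right, this step is a Menshutkin reaction (an amine with an alkyl halide).

The forecaster reasoned that the triple bond next to C8 would delocalize the positive charge building at that carbon. The barrier should then sit a little below that of a plain alkyl bromide. The forecaster thought that the ester group would blunt the nitrogen lone pair and raise the barrier slightly. From these two effects one would expect a moderate barrier. The forecaster expected a clearly exothermic reaction energy because the continuum would stabilize the two ions.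

A quoted barrier needs its terms stated, and energies are given in electronic energy at ωB97M-V/def2-TZVP//B3LYP-D3(BJ)/ma-def2-SVP (with p functions on hydrogen) in a conductor-like polarizable continuum model of acetonitrile, unless something else is named, and a barrier is counted from the separated molecules; the geometries were optimised in that medium too. On that convention the saddle point of this step stands at an 11.4 kcal/mol barrier in electronic energy above the separated molecules at ωB97M-V/def2-TZVP//B3LYP-D3(BJ)/ma-def2-SVP (with p functions on hydrogen) in a conductor-like polarizable continuum model of acetonitrile. For the height of this saddle point, the blind forecast of 19.0 kcal/mol for the barrier in electronic energy above the separated molecules at ωB97M-V/def2-TZVP//B3LYP-D3(BJ)/ma-def2-SVP (with p functions on hydrogen) in a conductor-like polarizable continuum model of acetonitrile came out 7.6 kcal/mol too high.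

Every figure in the next lines describes that same saddle point, and only the kind of energy changes. Zero-point energy is the energy of vibration that every molecule retains in its lowest state. With that term included, the calculation reports a 12.2 kcal/mol barrier in electronic energy with zero-point energy above the separated molecules at ωB97M-V/def2-TZVP//B3LYP-D3(BJ)/ma-def2-SVP (with p functions on hydrogen) in a conductor-like polarizable continuum model of acetonitrile. Enthalpy comes next, with a 12.4 kcal/mol barrier in enthalpy above the separated molecules at ωB97M-V/def2-TZVP//B3LYP-D3(BJ)/ma-def2-SVP (with p functions on hydrogen) in a conductor-like polarizable continuum model of acetonitrile. The move to free energy brings a 23.6 kcal/mol barrier in free energy (harmonic, 1 atm) above the separated molecules at ωB97M-V/def2-TZVP//B3LYP-D3(BJ)/ma-def2-SVP (with p functions on hydrogen) in a conductor-like polarizable continuum model of acetonitrile. The treatment of the low modes is a further choice, and it yields a 24.8 kcal/mol barrier in free energy (low modes after Grimme, 1 atm) above the separated molecules at ωB97M-V/def2-TZVP//B3LYP-D3(BJ)/ma-def2-SVP (with p functions on hydrogen) in a conductor-like polarizable continuum model of acetonitrile. The standard state is the last choice on this list, and the harmonic treatment then gives a 21.8 kcal/mol barrier in free energy (harmonic, 1 M) above the separated molecules at ωB97M-V/def2-TZVP//B3LYP-D3(BJ)/ma-def2-SVP (with p functions on hydrogen) in a conductor-like polarizable continuum model of acetonitrile. The treatment of the low modes, on that same standard state, gives a 22.9 kcal/mol barrier in free energy (low modes after Grimme, 1 M) above the separated molecules at ωB97M-V/def2-TZVP//B3LYP-D3(BJ)/ma-def2-SVP (with p functions on hydrogen) in a conductor-like polarizable continuum model of acetonitrile.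

The kind of energy now stays fixed, and the method varies over unchanged structures. The barrier in electronic energy above the separated molecules in a conductor-like polarizable continuum model of acetonitrile, always with the saddle point and the minima on both sides as optimised at B3LYP-D3(BJ)/ma-def2-SVP (with p functions on hydrogen), comes to 3.2 kcal/mol at B3LYP-D3(BJ)/ma-def2-SVP (with p functions on hydrogen), 8.1 kcal/mol at PBE0-D3(BJ)/def2-TZVP, 11.1 kcal/mol at ωB97X-D/def2-TZVP and 11.4 kcal/mol at ωB97M-V/def2-TZVP.

What remains is where the step leads. The path shows a reaction energy in electronic energy between the minima at the two ends of the path at ωB97M-V/def2-TZVP//B3LYP-D3(BJ)/ma-def2-SVP (with p functions on hydrogen) in a conductor-like polarizable continuum model of acetonitrile that comes to -23.2 kcal/mol. Its two ends also carry a reaction energy in electronic energy between the minima at the two ends of the path at B3LYP-D3(BJ)/ma-def2-SVP (with p functions on hydrogen) in a conductor-like polarizable continuum model of acetonitrile that comes to -23.5 kcal/mol. The two sides have a reaction energy in electronic energy between the separate, relaxed molecules of the two sides at ωB97M-V/def2-TZVP//B3LYP-D3(BJ)/ma-def2-SVP (with p functions on hydrogen) in a conductor-like polarizable continuum model of acetonitrile that comes to -19.2 kcal/mol. The blind forecast of -14.0 kcal/mol for the reaction energy in electronic energy between the separate, relaxed molecules of the two sides at ωB97M-V/def2-TZVP//B3LYP-D3(BJ)/ma-def2-SVP (with p functions on hydrogen) in a conductor-like polarizable continuum model of acetonitrile came out 5.2 kcal/mol too high.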